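`N#C[C:2]1=[C:4](c2ccccc2Cl)[C@H:1]2O[C@@H:3]1[CH:8]=[CH:5]2`

C1-C4 and C3-C2 are the two bonds that have to break in `N#C[C:2]1=[C:4](c2ccccc2Cl)[C@H:1]2O[C@@H:3]1[CH:8]=[CH:5]2>>N#C[C:2]#[C:4]c1ccccc1Cl.o1[cH:1][cH:5][cH:8][cH:3]1`. As drawn, from left to right, this step is a retro-Diels-Alder loss of an alkyne from a 7-oxanorbornadiene to a furan.

What is the molecule on the left? It is a bicycle with C1 and C3 as its bridgeheads. Three bridges join them. One is a single oxygen atom. One is the pair C5 and C8, linked by a double bond, with C5 bonded to C1 and C8 bonded to C3. The third is the pair C4 and C2, also linked by a double bond, with C4 bonded to C1 and C2 bonded to C3.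

What sits at the reacting atoms? C2 carries a cyano group. C4 carries a phenyl ring with a chlorine on the ring carbon ortho to the point of attachment. C1 and C3 each carry one hydrogen.

What stands on the right? There are two separate molecules. One is the alkyne, made up of C2, C4 and the groups they carry. The other is furan, made up of the oxygen, C1, C5, C8 and C3. Furan is a five-membered ring with one oxygen and four carbons.

What becomes of the links among these atoms? C2-C4 rises to a triple bond. C1-C5 rises to a double bond, and C8-C3 rises to a double bond. C5-C8 drops to a single bond.

Does a bond appear between atoms that were apart on the left? None does.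

All energies are electronic energies in the gas phase; a reaction energy is the difference between the separate, relaxed molecules of the two sides; one set of geometries, optimised at B3LYP-D3(BJ)/def2-SVP, serves both levels. From B3LYP/def2-SVP to B3LYP-D3(BJ)/def2-SVP this step's reaction energy goes from 3.3 kcal/mol to 13.5 kcal/mol; that is a shift of +10.2 kcal/mol. Among the 242 steps counted for this class, the median shift is +7.0 kcal/mol, with eight of ten between +5.5 kcal/mol and +10.2 kcal/mol; among those counted, this step lies at the upper end of that span. With a further step of this class in hand, the reaction energy at B3LYP-D3(BJ)/def2-SVP is estimated as the one at B3LYP/def2-SVP plus 7.0 kcal/mol, with a margin of 3.2 kcal/mol (how far that span reaches from its median); what the margin covers is the shift's spread among the counted steps, not the error of either level. Applied to this step, the rule turns 3.3 kcal/mol into 10.3 kcal/mol (plus 7.0 kcal/mol); the calculation at B3LYP-D3(BJ)/def2-SVP has 13.5 kcal/mol, a gap of 3.2 kcal/mol, inside the margin.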